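Next to one end of a carbon-carbon triple bond you find a methylene group, and on a boron you find two ring oxygens and one hydrogen: `O=[N+]([O-])c1cccc(C[C:6]#[CH:5])c1.C1CO[BH:4]O1>>O=[N+]([O-])c1cccc(C/[CH:6]=[CH:5]/[B:4]2OCCO2)c1`. The step drawn here, read from left to right, is a hydroboration of an alkyne by a free monomeric borane, boron and hydrogen adding to one side over four centres.

Take the first molecule. C5 is the terminal carbon of the triple bond, and it carries one hydrogen of its own. What does the inner carbon, C6, carry? No hydrogen at all, only the methylene group. That methylene links C6 to a benzene ring, and a nitro group stands on the same ring, meta to the methylene. The nitro nitrogen has a formal positive charge and one of its oxygens a formal negative charge, and the molecule as a whole is neutral.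

Now the second molecule. It is a five-membered ring of boron, two oxygens and two carbons, with the oxygens joined to each other through the two carbons. B4 is the boron of that ring, and its third substituent is H4.

Which bonds must change? Count them: two form and one breaks. The B4-H4 bond breaks. C5-B4 is a new bond, and C6-H4 is a new bond.

What is new in the product? A C5-C6 double bond stands where the triple bond was. C5 now bears the boron ring, C6 now bears the former H4, and the drawing places boron and the methylene trans across that double bond.

B3LYP-D3(BJ)/def2-SVP for energies, geometries and harmonic frequencies alike, ideal gases at 298.15 K and 1 atm each; in this class two molecules meet at the saddle point, and barriers count from the separated molecules. To reach a free energy of activation the electronic barrier is corrected for zero-point energy, for thermal enthalpy and, through minus the temperature times its change, for entropy. For this step the calculation gives 30.4 kcal/mol in electronic energy and 43.1 kcal/mol in free energy: its correction is +12.7 kcal/mol. Two molecules become one unit at the saddle point, so free motion turns into vibration: the entropy term alone comes to +13.2 kcal/mol. Among 126 steps of this class the correction runs from +11.2 kcal/mol to +14.2 kcal/mol in four cases of five, with +12.8 kcal/mol as its median; the step told here lies inside that range. For a further step of the class: its electronic barrier plus 12.8 kcal/mol, margin 1.6 kcal/mol: enough in at least four of five counted steps. For this step the sum is 43.2 kcal/mol, the computed barrier 43.1 kcal/mol: a gap of 0.1 kcal/mol, inside the margin.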